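`C[Si](C)(C)[C:7]([CH+][CH:8]=[CH2:3])=[CH2:4]>>C[Si](C)(C)[C:7]1=C[CH+:8][CH2:3][CH2:4]1`

`Fc1c(F)c(F)c([C:7]([CH+][CH:8]=[CH2:3])=[CH2:4])c(F)c1F>>Fc1c(F)c(F)c([C:7]2=C[CH+:8][CH2:3][CH2:4]2)c(F)c1F`

The pair shown is made of two reactions of a single class: each time, from left to right as drawn, a 4 pi electrocyclic ring closure of a pentadienyl cation.

A single group separates the two structures: the trimethylsilyl member carries a trimethylsilyl group on C7, and the pentafluorophenyl member carries a pentafluorophenyl group there, bonded through a ring carbon. On the left-hand side of each reaction stands an open-chain cation with five carbons in a row: C3, C8, an unlabelled methine carbon, C7 and C4. C3 and C4 are terminal methylene carbons, C3-C8 and C7-C4 are double bonds, and the formal positive charge stands on the unlabelled carbon. On the right-hand side stands a cation with a five-membered carbon ring, built from those five atoms. The new bond is C3-C4, which joins the two methylene ends and closes the ring. No bond breaks. C3-C8 drops to a single bond, and C7-C4 drops to a single bond. A new double bond links C7 to the unlabelled carbon, and the formal positive charge stands on C8. On each side the changed group is bonded directly to C7, an atom whose bonds change, and C7 is bonded to C4, one end of the new bond.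

The four reaction energies are computed at B3LYP-D3(BJ)/def2-SVP for the gas phase; structures are not part of the comparison: reactants and products are those of B3LYP-D3(BJ)/def2-SVP, and so are the harmonic frequencies; lower means more negative or less positive, and a lower member is named only where the two differ by more than 1.0 kcal/mol; one definition serves both members: right-hand side less left-hand side, taken between the reactant and the product, each at its lowest located minimum; the zero-point-corrected energy of a molecule is its electronic energy together with what its harmonic vibrations hold at absolute zero.

In electronic energy, -26.3 kcal/mol is computed as the reaction energy of the trimethylsilyl member, -34.4 kcal/mol as that of the pentafluorophenyl member; the pentafluorophenyl member's reaction energy is the lower of the two, by 8.1 kcal/mol.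

The trimethylsilyl member has a reaction energy of -25.2 kcal/mol in the zero-point-corrected energy, the pentafluorophenyl member one of -32.9 kcal/mol; the two differ by 7.7 kcal/mol, with the pentafluorophenyl member the lower.

The difference, the pentafluorophenyl member's reaction energy less the trimethylsilyl member's, is itself a reaction energy: that of a formal exchange, the pentafluorophenyl member's reaction run forwards and the trimethylsilyl member's run backwards.

From electronic energy to the zero-point-corrected energy, +1.1 kcal/mol is the shift of the trimethylsilyl member's reaction energy and +1.5 kcal/mol that of the pentafluorophenyl member's; the difference was -8.1 kcal/mol and becomes -7.7 kcal/mol: a change of 0.4 kcal/mol.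

For this class the count runs over 46 pairs, which draw on 33 reactions: the median sizes are 0.6 kcal/mol for the shift of a reaction energy and 0.3 kcal/mol for the change of a difference; in eight pairs out of ten the change stays at 0.4 kcal/mol or less; 44 pairs can be ranked in electronic energy, and in the zero-point-corrected energy the ranking is unchanged in 44, reversed in none and lost, as too close, in none; this pair was itself counted for the class.

If a pair is a new one of this class, estimate the difference in the zero-point-corrected energy by the one in electronic energy; eight times out of ten the two lie within 0.4 kcal/mol; the lower member stays the lower in 44 of 44 pairs that can be ranked; for a single reaction energy the median shift is 0.6 kcal/mol: at least twice a difference's 0.3 kcal/mol; the 0.4 kcal/mol reflects how the differences scatter, not how accurate the harmonic treatment is.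

For this pair the rule is off by 0.4 kcal/mol, a miss within the 0.4 kcal/mol that covers eight pairs in ten; in electronic energy as in the zero-point-corrected energy, the lower reaction energy belongs to the pentafluorophenyl member.

How often such an estimate holds was counted on some computed cases of the class; for further cases it may hold less often.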